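The forecaster could see the two drawn structures, the list of bonds that change, and the method to be used; no energy, no length and no bond order of the calculation was at hand. To name the molecules, partner A is `[CH-:9]=[N+:6]=[CH:7]C`, which bears N6, C7 and C9, and partner B is `N[CH:2]=O`, which bears C2 and H2. In partner A the central nitrogen N6 stands between two carbons: C7, which bears a methyl group, and the terminal C9, which is drawn with the formal negative charge. In partner B the carbon C2 bears an amino group, a doubly bonded oxygen and the hydrogen H2. In the product `[CH2:9]=[N:6][CH:7](C)[C:2](N)=O` C9-H2 is a new bond, C7-C2 is a new bond, and C2-H2 is lost. The reacting atoms C7, N6, C9, H2 and C2 form a ring of five atoms at the transition state.

The forecaster reasoned that the amino group on C2 would feed electron density into the carbonyl group, that H2 would therefore be only weakly hydridic (a mistaken inference, since such donation in itself tends to make a hydrogen more hydridic), and that C2 would be a reluctant partner for C7. It reasoned further that the dipole should be a high-energy species and that the hydrogen transfer to the charged terminus should release energy. From this balance the forecaster expected a barrier above that of an ordinary cycloaddition of such a dipole to an alkene but below that of a bare activation of a carbon-hydrogen bond. For the geometry, the forecaster pictured H2 roughly midway between its two carbons. The breaking bond was expected to be stretched somewhat more than the forming bond was still compressed, because H2 was thought to carry some negative character toward C9. The forecaster concluded that the heavy atoms would be incompletely reorganised at that point and that the transition state should be called central.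

The geometry comes before the energy. The optimised saddle point has C9-H2 at 1.50 Å at the transition state, against C9-H2 at 1.11 Å at the product end of the path; the blind forecast of 1.45 Å for C9-H2 at the transition state is 0.05 Å shorter than the calculated value and counts as a hit. On the other side of the hydrogen, the same structure shows C2-H2 at 1.31 Å, and the starting value is C2-H2 at 1.12 Å at the reactant end of the path. The blind forecast of 1.35 Å for C2-H2 at the transition state is 0.04 Å longer than the calculated value and counts as a hit. The carbon-carbon contact appears as C7-C2 at 2.25 Å.

How far the bonds have changed is counted in bond orders: by bond order is meant the Wiberg bond order in the IAO basis, by charge the IAO charge, at B3LYP-D3(BJ)/def2-SVP. In these terms C9-H2 has covered 40% of the way to its product bond order at the transition state, C7-C2 has covered 33% of the way to its product bond order and C2-H2 has covered 38% of the way to its product bond order. Over the set, on average the three forming and breaking bonds stand at 37% of their change in bond order. On the character of the saddle point, the blind forecast that the transition state would be central does not hold: this is an early transition state.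

The energy remains, and its convention is fixed beforehand: the level is ωB97M-V/def2-TZVP//B3LYP-D3(BJ)/def2-SVP in the gas phase and the energies are given in electronic energy, unless something else is named; a barrier is counted from the complex of the two partners. The calculation finds a 30.7 kcal/mol barrier in electronic energy above the complex of the two partners at ωB97M-V/def2-TZVP//B3LYP-D3(BJ)/def2-SVP in the gas phase. As to the height of this climb, the blind forecast of 23.0 kcal/mol for the barrier in electronic energy above the complex of the two partners at ωB97M-V/def2-TZVP//B3LYP-D3(BJ)/def2-SVP in the gas phase lies 7.7 kcal/mol under the calculated value.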